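`C[C:9]#[N+:4][S-:2].CCO[CH:7]=[C:5](C)C>>CCO[C@@H:7]1[S:2][N:4]=[C:9](C)[C:5]1(C)C`

`[CH:9]#[N+:4][S-:2].CCO[CH:7]=[C:5](C)C>>CCO[C@@H:7]1[S:2][N:4]=[CH:9][C:5]1(C)C`

Each of the two reactions drawn here, read from left to right, is a 1,3-dipolar cycloaddition of a nitrile sulfide to an alkene.

The single change between the two structures is the group on C9: the methyl member carries a methyl group there, and the hydrogen member carries a hydrogen atom. C9 gains a bond in the reaction, and the changed group stands directly on that atom. In each member, C9 of the nitrile sulfide is triply bonded to N4, which bears a formal positive charge, and N4 is singly bonded to S2, which bears a formal negative charge. The alkene is the same in both members: C7 holds an ethoxy group and a hydrogen atom, C5 holds two methyl groups, and C5-C7 is the double bond. In both reactions the new bonds are C9-C5 and S2-C7, so the two ends of the nitrile sulfide join the two ends of the alkene. Two bonds form and none breaks as drawn; C5-C7 drops to a single bond, and C9-N4 drops to a double bond. Each product is a five-membered ring of one sulfur, one nitrogen and three carbon atoms. Around that ring, S2 is bonded to N4, N4 to C9, C9 to C5, C5 to C7, and C7 back to S2. C5 keeps its two methyl groups, and C7 keeps its ethoxy group and is a stereocentre as drawn.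

The zero of both barriers is the separated molecules; which barrier is the lower is said only for gaps over 1.0 kcal/mol; no structure is optimised anew for either level: the geometries are those of B3LYP-D3(BJ)/def2-SVP; all barriers here are electronic energies in the gas phase.

At B3LYP-D3(BJ)/def2-SVP, the methyl member has a barrier of 5.3 kcal/mol and the hydrogen member one of 2.2 kcal/mol, a gap of 3.1 kcal/mol with the hydrogen member as the lower.

At B3LYP-D3(BJ)/def2-TZVP the calculation gives 8.3 kcal/mol for the methyl member and 4.6 kcal/mol for the hydrogen member: the hydrogen member has the lower barrier, by 3.7 kcal/mol.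

The barriers move by +3.0 kcal/mol for the methyl member and by +2.4 kcal/mol for the hydrogen member between B3LYP-D3(BJ)/def2-SVP and B3LYP-D3(BJ)/def2-TZVP; taken as the hydrogen member's barrier less the methyl member's, the gap is -3.1 kcal/mol at B3LYP-D3(BJ)/def2-SVP and -3.7 kcal/mol at B3LYP-D3(BJ)/def2-TZVP, a move of 0.6 kcal/mol.

Over 522 counted pairs, made of 364 reactions of this class, a barrier's move has a median size of 2.7 kcal/mol, a gap's move one of 0.4 kcal/mol, and eight of ten gaps move by no more than 0.8 kcal/mol; the order that is called at B3LYP-D3(BJ)/def2-SVP, in 284 pairs, stands at B3LYP-D3(BJ)/def2-TZVP in 254, is turned round in none and is too close to call in 30; this pair is among those counted.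

Where a further pair of the class comes in, the gap at B3LYP-D3(BJ)/def2-TZVP is usually found within 0.8 kcal/mol of the gap at B3LYP-D3(BJ)/def2-SVP; against a gap's 0.4 kcal/mol, a barrier's own median move is 2.7 kcal/mol: twice as much or more; what is counted is what the change of level does to a pair's gap, not the error of either level.

Here the gap moves by 0.6 kcal/mol, which is within the allowance of 0.8 kcal/mol; the hydrogen member has the lower barrier at B3LYP-D3(BJ)/def2-SVP and at B3LYP-D3(BJ)/def2-TZVP alike: the order holds.

How often such an estimate holds was counted on some computed cases of the class; for further cases it may hold less often.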